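In `COC(=O)C[C:3]1=[CH:4][C@@H:6]2O[C@H:5]1[CH:2]=[CH:1]2>>COC(=O)C[c:3]1[cH:4][cH:6]o[cH:5]1.[CH:1]#[CH:2]`, two bonds have to break, C6-C1 and C5-C2, and none has to form. Read along the ring, C6-C4 rises to a double bond, C3-C5 rises to a double bond and C4-C3 drops to a single bond. C2-C1, a double bond on the left, stands as the triple bond of the alkyne on the right. The step drawn here, read from left to right, is a retro-Diels-Alder loss of an alkyne from a 7-oxanorbornadiene to a furan. The oxygen bridges C5 and C6 on the left, and the five-membered ring of oxygen, C5, C3, C4 and C6 remains on the right as the furan. The side chain with the ester group stays on C3 throughout. The structures alone give no energy, and three questions stand open. How high is the barrier to this loss of the alkyne? What is the reaction energy between the two sides? How far do both numbers differ from one level of theory to another, on one and the same set of structures? The saddle point and the minima on both sides were optimised at B3LYP-D3(BJ)/def2-SVP, and every other level in this paragraph is a single point on those structures. Unless something else is named, an energy here is an electronic energy at B3LYP-D3(BJ)/def2-SVP in the gas phase, and a barrier is counted from the reactant at its lowest located minimum. For the step as drawn, the calculation has a barrier in electronic energy above the reactant at its lowest located minimum at B3LYP-D3(BJ)/def2-SVP in the gas phase that comes to 36.3 kcal/mol. The whole step comes with a 15.7 kcal/mol reaction energy in electronic energy between the separate, relaxed molecules of the two sides at B3LYP-D3(BJ)/def2-SVP in the gas phase. Two further levels now take the same geometries. What barrier does the next one give? On those geometries, it brings a barrier in electronic energy above the reactant at its lowest located minimum at B3LYP/6-31G(d)//B3LYP-D3(BJ)/def2-SVP in the gas phase that comes to 39.7 kcal/mol. And the reaction energy? The step comes out with a 13.1 kcal/mol reaction energy in electronic energy between the separate, relaxed molecules of the two sides at B3LYP/6-31G(d)//B3LYP-D3(BJ)/def2-SVP in the gas phase. How far does the barrier lie from the value at the level of the geometry? In electronic energy in the gas phase, the change from B3LYP-D3(BJ)/def2-SVP to B3LYP/6-31G(d)//B3LYP-D3(BJ)/def2-SVP raises the barrier, counted from the reactant at its lowest located minimum, by 3.4 kcal/mol. One level remains. On the same geometries, it brings a barrier in electronic energy above the reactant at its lowest located minimum at M06-2X/6-311+G(d,p)//B3LYP-D3(BJ)/def2-SVP in the gas phase that comes to 38.1 kcal/mol. For the same two sides, the step has a 15.1 kcal/mol reaction energy in electronic energy between the separate, relaxed molecules of the two sides at M06-2X/6-311+G(d,p)//B3LYP-D3(BJ)/def2-SVP in the gas phase. What remains is the shift for this barrier. In electronic energy in the gas phase, the change from B3LYP-D3(BJ)/def2-SVP to M06-2X/6-311+G(d,p)//B3LYP-D3(BJ)/def2-SVP raises the barrier, counted from the reactant at its lowest located minimum, by 1.8 kcal/mol.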